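Note to self, read the drawing first: `Br[C:1]([CH:9]=[CH2:5])=[CH2:6].C/[N:4]=[CH:8]/C1OCCO1>>C[N:4]1[CH2:6][C:1](Br)=[CH:9][CH2:5][C@H:8]1C1OCCO1`. C1 carries the bromine and sits between C6, a methylene end, and C9. C9 is bonded on to C5, the other methylene end. On the second molecule, N4 carries a methyl group and C8 carries a dioxolane ring. C5-C8 and C6-N4 are the two bonds that form, closing a six-membered ring, and the bromine stays on C1. C8-N4 drops to a single bond, C1-C6 and C5-C9 drop to single bonds, and C9-C1 rises to a double bond. The transition state is endo, and its reacting atoms form a ring of six.

As drawn, from left to right, this step is a hetero-Diels-Alder reaction of a diene with a heterodienophile.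

From these structures one would expect the imine to be a poor dienophile. The forecaster reasoned that the lone pair and the methyl group on N4 would raise its lowest empty orbital, but was mistaken about the lone pair, which lies in the plane of the imine, orthogonal to the pi system. It mistook the dioxolane group, which withdraws electrons inductively through its acetal carbon, for a weak donor, and reasoned that the group would give no polarization to help the attack. The forecaster thought the bromine would give the diene only modest help. It expected no stabilization of a polar transition state, with no catalyst and no surrounding medium. For the energy of the whole step, the forecaster reasoned that two pi bonds would be traded for two new sigma bonds and a ring. It expected the strong carbon-nitrogen pi bond and the adjacent dioxolane and methyl groups to limit the energy released.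

Now, how high is the climb? The level is ωB97M-V/def2-TZVP//B3LYP-D3(BJ)/def2-SVP in the gas phase, the energies are given in electronic energy and a barrier is counted from the separated molecules, unless something else is named. The calculation gives a barrier of 25.0 kcal/mol above the separated molecules, in electronic energy at ωB97M-V/def2-TZVP//B3LYP-D3(BJ)/def2-SVP in the gas phase. On that climb, the blind forecast of 30.0 kcal/mol for the barrier in electronic energy above the separated molecules at ωB97M-V/def2-TZVP//B3LYP-D3(BJ)/def2-SVP in the gas phase lies 5.0 kcal/mol over the calculated value.

Where does the count start? The same saddle point also has a barrier of 26.3 kcal/mol above the complex of the two partners, in electronic energy at ωB97M-V/def2-TZVP//B3LYP-D3(BJ)/def2-SVP in the gas phase. Counted from the complex of the two partners the barrier in electronic energy at B3LYP-D3(BJ)/def2-SVP in the gas phase is 3.2 kcal/mol higher than counted from the separated molecules. Keep basis-set superposition in mind: with a double-zeta basis, partners that sit close use each other's basis functions, so the complex and the saddle point both come out a few kcal/mol too low relative to the separated molecules.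

Next, keep the geometries and swap the level. Side by side, the barrier in electronic energy above the separated molecules in the gas phase, always with the saddle point and the minima on both sides as optimised at B3LYP-D3(BJ)/def2-SVP, comes to 17.1 kcal/mol at B3LYP-D3(BJ)/def2-SVP, 17.1 kcal/mol at B3LYP-D3(BJ)/6-31G(d), 26.3 kcal/mol at ωB97X-D/def2-TZVP and 25.0 kcal/mol at ωB97M-V/def2-TZVP. From B3LYP-D3(BJ)/def2-SVP to B3LYP-D3(BJ)/6-31G(d)//B3LYP-D3(BJ)/def2-SVP the barrier, counted from the separated molecules, moves by 0.0 kcal/mol: the two values count as about the same; both barriers are in electronic energy in the gas phase. From B3LYP-D3(BJ)/def2-SVP to ωB97X-D/def2-TZVP//B3LYP-D3(BJ)/def2-SVP the barrier, counted from the separated molecules, rises by 9.2 kcal/mol; both barriers are in electronic energy in the gas phase.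

Continuum solvent comes last, two models for each of two solvents. Going from the gas phase to a conductor-like polarizable continuum model of acetonitrile at B3LYP-D3(BJ)/def2-SVP, in electronic energy, raises the barrier, counted from the separated molecules, by 1.5 kcal/mol, and going from the gas phase to the SMD (solvation model based on density) continuum model of acetonitrile at B3LYP-D3(BJ)/def2-SVP, in electronic energy, moves the barrier, counted from the separated molecules, by 0.8 kcal/mol: the two values count as about the same. The second solvent comes next. Going from the gas phase to a conductor-like polarizable continuum model of toluene at B3LYP-D3(BJ)/def2-SVP, in electronic energy, moves the barrier, counted from the separated molecules, by 0.9 kcal/mol: the two values count as about the same, and going from the gas phase to the SMD (solvation model based on density) continuum model of toluene at B3LYP-D3(BJ)/def2-SVP, in electronic energy, moves the barrier, counted from the separated molecules, by 0.4 kcal/mol: the two values count as about the same.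

Then where the step leads. The step ends on a reaction energy that comes to -32.2 kcal/mol between the minima at the two ends of the path, in electronic energy at ωB97M-V/def2-TZVP//B3LYP-D3(BJ)/def2-SVP in the gas phase. The path also carries a reaction energy that comes to -32.7 kcal/mol between the minima at the two ends of the path, in electronic energy at B3LYP-D3(BJ)/def2-SVP in the gas phase. The two sides have a reaction energy that comes to -37.2 kcal/mol between the separate, relaxed molecules of the two sides, in electronic energy at ωB97M-V/def2-TZVP//B3LYP-D3(BJ)/def2-SVP in the gas phase. The blind forecast of -25.0 kcal/mol for the reaction energy in electronic energy between the separate, relaxed molecules of the two sides at ωB97M-V/def2-TZVP//B3LYP-D3(BJ)/def2-SVP in the gas phase lies 12.2 kcal/mol over the calculated value.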